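I start with what is drawn. The diene is `N#C[C:1]([CH:6]=[CH2:9])=[CH2:8]`. C1 carries a cyano group and sits between C8 and C6. C8 and C9 are the two methylene ends. The other molecule is `CO/[CH:2]=[CH:3]/C#N`. C2 carries a methoxy group, and C3 carries a cyano group, across the double bond from it.

I join the ends. C9-C3 forms. C8-C2 forms. C9-C6, C1-C8 and C3-C2 each drop to a single bond. C6-C1 rises to a double bond. The product is `CO[C@H:2]1[CH2:8][C:1](C#N)=[CH:6][CH2:9][C@@H:3]1C#N`, a cyclohexene whose double bond still bears the cyano group on C1. The reacting atoms form a ring of six atoms at the transition state, and its shape is exo.

How high is the climb? The forecaster reasoned that the cyano group on the diene would make it a poor donor. It thought the other molecule, pushed by methoxy and pulled by cyano, would be neither a good acceptor nor a good donor. The forecaster concluded that the saddle point would get little stabilisation and that the barrier should lie above that of an unsubstituted parent addition. For the reaction energy, the forecaster argued that trading two pi bonds for two sigma bonds should release much energy. It thought the lost conjugation of the cyano and methoxy groups with the C3-C2 double bond would trim that release.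

Now I need a convention: energies are given in electronic energy at ωB97M-V/def2-TZVP//B3LYP-D3(BJ)/def2-SVP in the gas phase, unless something else is named, and a barrier is counted from the separated molecules. The saddle point stands at a barrier of 21.3 kcal/mol in electronic energy above the separated molecules at ωB97M-V/def2-TZVP//B3LYP-D3(BJ)/def2-SVP in the gas phase. On that height, the blind forecast of 26.0 kcal/mol for the barrier in electronic energy above the separated molecules at ωB97M-V/def2-TZVP//B3LYP-D3(BJ)/def2-SVP in the gas phase lies 4.7 kcal/mol over the calculated value. The product side comes with a -42.4 kcal/mol reaction energy in electronic energy between the separate, relaxed molecules of the two sides at ωB97M-V/def2-TZVP//B3LYP-D3(BJ)/def2-SVP in the gas phase. The blind forecast of -37.0 kcal/mol for the reaction energy in electronic energy between the separate, relaxed molecules of the two sides at ωB97M-V/def2-TZVP//B3LYP-D3(BJ)/def2-SVP in the gas phase lies 5.4 kcal/mol over the calculated value.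

Next I change the kind of energy, one at a time. Zero-point energy is the vibrational energy that a molecule keeps even in its lowest state. With it I get a barrier of 22.4 kcal/mol in electronic energy with zero-point energy above the separated molecules at ωB97M-V/def2-TZVP//B3LYP-D3(BJ)/def2-SVP in the gas phase. The thermal step leads to a barrier of 21.8 kcal/mol in enthalpy above the separated molecules at ωB97M-V/def2-TZVP//B3LYP-D3(BJ)/def2-SVP in the gas phase. Then comes a barrier of 35.5 kcal/mol in free energy (harmonic, 1 atm) above the separated molecules at ωB97M-V/def2-TZVP//B3LYP-D3(BJ)/def2-SVP in the gas phase. Treating the low modes differently yields a barrier of 36.1 kcal/mol in free energy (low modes after Grimme, 1 atm) above the separated molecules at ωB97M-V/def2-TZVP//B3LYP-D3(BJ)/def2-SVP in the gas phase. I switch the standard state and find a barrier of 33.6 kcal/mol in free energy (harmonic, 1 M) above the separated molecules at ωB97M-V/def2-TZVP//B3LYP-D3(BJ)/def2-SVP in the gas phase.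

Same geometries, other levels: on the geometries optimised at B3LYP-D3(BJ)/def2-SVP, the saddle point's and those of the minima on both sides, the barrier in electronic energy above the separated molecules in the gas phase comes to 15.3 kcal/mol at B3LYP-D3(BJ)/def2-SVP, 25.0 kcal/mol at B3LYP/6-31G(d), 18.4 kcal/mol at B3LYP-D3(BJ)/def2-TZVP, 20.4 kcal/mol at M06-2X/def2-TZVP and 21.3 kcal/mol at ωB97M-V/def2-TZVP. Against the geometry's own level, in electronic energy in the gas phase, the change from B3LYP-D3(BJ)/def2-SVP to B3LYP/6-31G(d)//B3LYP-D3(BJ)/def2-SVP raises the barrier, counted from the separated molecules, by 9.7 kcal/mol. Likewise, in electronic energy in the gas phase, the change from B3LYP-D3(BJ)/def2-SVP to B3LYP-D3(BJ)/def2-TZVP//B3LYP-D3(BJ)/def2-SVP raises the barrier, counted from the separated molecules, by 3.2 kcal/mol. And in electronic energy in the gas phase, the change from B3LYP-D3(BJ)/def2-SVP to M06-2X/def2-TZVP//B3LYP-D3(BJ)/def2-SVP raises the barrier, counted from the separated molecules, by 5.1 kcal/mol.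

The medium is what remains. For acetonitrile, going from the gas phase to a conductor-like polarizable continuum model of acetonitrile at B3LYP-D3(BJ)/def2-SVP, in electronic energy, raises the barrier, counted from the separated molecules, by 1.4 kcal/mol. With the other model, going from the gas phase to the SMD (solvation model based on density) continuum model of acetonitrile at B3LYP-D3(BJ)/def2-SVP, in electronic energy, moves the barrier, counted from the separated molecules, by 0.6 kcal/mol, which counts as about the same. For toluene, going from the gas phase to the SMD (solvation model based on density) continuum model of toluene at B3LYP-D3(BJ)/def2-SVP, in electronic energy, moves the barrier, counted from the separated molecules, by 0.7 kcal/mol, which counts as about the same.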